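`CO[C:3]([O:1][CH2:2][C:9](c1ccc(C#N)cc1)=[CH2:6])=[S:8]`

A: S8-C6 has to form and O1-C2 has to break in `CO[C:3]([O:1][CH2:2][C:9](c1ccc(C#N)cc1)=[CH2:6])=[S:8]>>CO[C:3](=[O:1])[S:8][CH2:6][C:9](c1ccc(C#N)cc1)=[CH2:2]`.
B: What else changes between the two drawings?
A: C3-O1 rises to a double bond and S8-C3 drops to a single bond. On the other side of the ring, C2-C9 rises to a double bond and C9-C6 drops to a single bond.
B: Which ring?
A: The reacting atoms form a ring of six atoms at the transition state, a chair.
A: As drawn, from left to right, this step is a concerted [3,3] rearrangement of an O-allylic thiono compound to the S-allylic thiolo compound.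
B: How high is the barrier of this step? And is that one number or several: which kind of energy, which zero, which level?
A: We need a home base first. Unless something else is named, an energy here is an electronic energy at ωB97M-V/def2-TZVP on geometries from B3LYP-D3(BJ)/def2-SVP in the gas phase, and a barrier is counted from the reactant at its lowest located minimum. From that base, the saddle point stands as a 31.5 kcal/mol barrier in electronic energy above the reactant at its lowest located minimum at ωB97M-V/def2-TZVP//B3LYP-D3(BJ)/def2-SVP in the gas phase.
B: That is the bare electronic energy. What happens with the zero-point term?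
A: Then the step has a 29.8 kcal/mol barrier in electronic energy with zero-point energy above the reactant at its lowest located minimum at ωB97M-V/def2-TZVP//B3LYP-D3(BJ)/def2-SVP in the gas phase.
B: And enthalpy?
A: Here the calculation has a 29.6 kcal/mol barrier in enthalpy above the reactant at its lowest located minimum at ωB97M-V/def2-TZVP//B3LYP-D3(BJ)/def2-SVP in the gas phase.
B: Free energy next?
A: Next comes a 30.2 kcal/mol barrier in free energy (harmonic, 1 atm) above the reactant at its lowest located minimum at ωB97M-V/def2-TZVP//B3LYP-D3(BJ)/def2-SVP in the gas phase.
B: What is the treatment of low modes after Grimme?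
A: Each vibration's entropy is placed between that of a harmonic oscillator and that of a free rotor, the softer the vibration the closer to the rotor, while zero-point energy and enthalpy stay harmonic. With it the step has a 30.0 kcal/mol barrier in free energy (low modes after Grimme, 1 atm) above the reactant at its lowest located minimum at ωB97M-V/def2-TZVP//B3LYP-D3(BJ)/def2-SVP in the gas phase.
B: And the standard state?
A: The harmonic treatment then gives a 30.2 kcal/mol barrier in free energy (harmonic, 1 M) above the reactant at its lowest located minimum at ωB97M-V/def2-TZVP//B3LYP-D3(BJ)/def2-SVP in the gas phase. The treatment of low modes gives a 30.0 kcal/mol barrier in free energy (low modes after Grimme, 1 M) above the reactant at its lowest located minimum at ωB97M-V/def2-TZVP//B3LYP-D3(BJ)/def2-SVP in the gas phase.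
B: How does the same move look at the level of the geometries?
A: Going from electronic energy to free energy (harmonic, 1 M) at B3LYP-D3(BJ)/def2-SVP in the gas phase lowers the barrier, counted from the reactant at its lowest located minimum, by 1.3 kcal/mol.
B: Now the level of theory. What do other levels make of the same structures?
A: Keeping the structures of the saddle point and of the minima on both sides as B3LYP-D3(BJ)/def2-SVP gave them, the barrier in electronic energy above the reactant at its lowest located minimum in the gas phase is 26.4 kcal/mol at B3LYP-D3(BJ)/def2-SVP, 24.8 kcal/mol at B3LYP-D3(BJ)/def2-TZVP, 29.1 kcal/mol at PBE0-D3(BJ)/def2-SVP, 32.9 kcal/mol at ωB97X-D/def2-SVP and 31.5 kcal/mol at ωB97M-V/def2-TZVP.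
B: Against the geometries' own level, what does the basis set do?
A: Going from B3LYP-D3(BJ)/def2-SVP to B3LYP-D3(BJ)/def2-TZVP//B3LYP-D3(BJ)/def2-SVP, in electronic energy in the gas phase, lowers the barrier, counted from the reactant at its lowest located minimum, by 1.6 kcal/mol.
B: And a change of functional?
A: Going from B3LYP-D3(BJ)/def2-SVP to PBE0-D3(BJ)/def2-SVP//B3LYP-D3(BJ)/def2-SVP, in electronic energy in the gas phase, raises the barrier, counted from the reactant at its lowest located minimum, by 2.7 kcal/mol. In the other case, going from B3LYP-D3(BJ)/def2-SVP to ωB97X-D/def2-SVP//B3LYP-D3(BJ)/def2-SVP, in electronic energy in the gas phase, raises the barrier, counted from the reactant at its lowest located minimum, by 6.5 kcal/mol.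
B: Where does the step lead?
A: The step has a -10.7 kcal/mol reaction energy in electronic energy between the minima at the two ends of the path at ωB97M-V/def2-TZVP//B3LYP-D3(BJ)/def2-SVP in the gas phase. It also has a -10.2 kcal/mol reaction energy in electronic energy between the minima at the two ends of the path at B3LYP-D3(BJ)/def2-SVP in the gas phase.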